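`C1CC([C:10]([CH:5]=[C:4]=[O:7])=[O:3])C1.C[C:9]#[CH:8]`

The bonds O3-C8 and C4-C9 have to be made in `C1CC([C:10]([CH:5]=[C:4]=[O:7])=[O:3])C1.C[C:9]#[CH:8]>>C[c:9]1[c:4](=[O:7])[cH:5][c:10](C2CCC2)[o:3][cH:8]1`.

The step drawn here, read from left to right, is a [4+2] cycloaddition of an alpha-oxoketene with an alkyne to a 4H-pyran-4-one.

What does each molecule bring to these bonds? The first molecule, `[O:7]=[C:4]=[CH:5][C:10](=[O:3])C1CCC1`, carries a ketone carbonyl, with C10 double-bonded to O3, and a ketene unit, with C5 double-bonded to C4 and C4 double-bonded to O7. A cyclobutyl group stands on C10 and one hydrogen on C5. The second molecule, `[CH:8]#[C:9]C`, is an alkyne with one hydrogen on C8 and a methyl group on C9.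

Which atom meets which? O3, the ketone oxygen, bonds to C8, the alkyne carbon with the hydrogen. C4, the central ketene carbon, bonds to C9, the alkyne carbon with the methyl group.

What becomes of the bonds between these atoms? O3-C10 drops to a single bond, C10-C5 rises to a double bond, C5-C4 drops to a single bond, and C8-C9 goes from a triple bond to a double bond.

Where do the groups stand in the product? In `C[c:9]1[cH:8][o:3][c:10](C2CCC2)[cH:5][c:4]1=[O:7]` the six-membered ring holds O3 as its one oxygen, and C9, with its methyl group, stands next to C4, which carries O7.

Each barrier stands above the separated molecules; nothing was optimised in a solvent model: the gas-phase geometries are kept, and the energy in such a model is computed on them as they are; the level is B3LYP-D3(BJ)/def2-SVP throughout, and the kind of energy is electronic.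

This step's barrier is 16.2 kcal/mol in the gas phase and 18.2 kcal/mol in a conductor-like polarizable continuum model of toluene, a shift of +2.0 kcal/mol with the change of medium.

With 277 steps of this class counted, this change of medium moves the barrier by +1.4 kcal/mol in the median; +0.8 kcal/mol to +1.8 kcal/mol covers eight of ten steps; this step is one of the counted; it lies above that span.

Turning to a further step of this class, the class's rule gives that step's barrier in the conductor-like model of toluene as the one in the gas phase plus 1.4 kcal/mol, in most cases within 0.6 kcal/mol, the span's greatest distance from the median; the margin speaks of the shift alone and leaves open whether the continuum model is right.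

On the present step 16.2 kcal/mol plus 1.4 kcal/mol comes out at 17.6 kcal/mol; the barrier computed in the conductor-like model of toluene is 18.2 kcal/mol, a distance of 0.6 kcal/mol, inside the margin; without the 1.4 kcal/mol of the rule the gap is 2.0 kcal/mol; a step past the span's end nearer the median may still be inside the margin, which goes by the longer side.

How often such an estimate holds was counted on some computed cases of the class; for further cases it may hold less often.

On the same geometries the more reliable ωB97M-V/def2-TZVP gives this step a gas-phase barrier of 24.4 kcal/mol.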